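`CCC(=O)[C:5](=[CH:1]/[CH:11]=[CH2:7])/[CH:8]=[CH:10]\[CH3:4]`

H4-C7 has to be made and H4-C4 has to be broken in `CCC(=O)[C:5](=[CH:1]/[CH:11]=[CH2:7])/[CH:8]=[CH:10]\[CH3:4]>>CCC(=O)[C:5](/[CH:1]=[CH:11]\[CH3:7])=[CH:8]/[CH:10]=[CH2:4]`. Read the chain along the labels: C4, C10, C8, C5, C1, C11, C7, seven carbons in a row, with the ethyl ketone group on C5. C4 starts as a methyl end holding H4, and C7 starts as a methylene end. The double bonds have to shift as well: C4-C10 rises to a double bond, C8-C5 rises to a double bond and C1-C11 rises to a double bond, while C10-C8 drops to a single bond, C5-C1 drops to a single bond and C11-C7 drops to a single bond. The new methyl end is C7, and the new methylene end is C4. Take the labels away and each side reads `C=C/C=C(\C=C/C)C(=O)CC`.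

As drawn, from left to right, this step is a [1,7]-sigmatropic hydrogen shift.

For planning, I want to know what this costs. How high is the climb from the reactant to the saddle point? How far does that figure move when the kind of energy changes? From which minimum does the count start?

Barriers are counted from the reactant at its lowest located minimum; unless something else is named they are given in electronic energy, in the gas phase, at ωB97M-V/def2-TZVP//B3LYP-D3(BJ)/def2-SVP. For this shift of H4 the calculation arrives at a barrier of 28.5 kcal/mol in electronic energy above the reactant at its lowest located minimum at ωB97M-V/def2-TZVP//B3LYP-D3(BJ)/def2-SVP in the gas phase. The same saddle point carries other numbers, and I take them in turn, starting from the bare electronic energy.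

With zero-point energy included, the step costs a barrier of 26.4 kcal/mol in electronic energy with zero-point energy above the reactant at its lowest located minimum at ωB97M-V/def2-TZVP//B3LYP-D3(BJ)/def2-SVP in the gas phase. Going from electronic energy to electronic energy with zero-point energy at B3LYP-D3(BJ)/def2-SVP in the gas phase lowers the barrier, counted from the reactant at its lowest located minimum, by 2.1 kcal/mol. Enthalpy is the next kind of energy on my list, and the step stands at a barrier of 25.4 kcal/mol in enthalpy above the reactant at its lowest located minimum at ωB97M-V/def2-TZVP//B3LYP-D3(BJ)/def2-SVP in the gas phase. Going from electronic energy to enthalpy at B3LYP-D3(BJ)/def2-SVP in the gas phase lowers the barrier, counted from the reactant at its lowest located minimum, by 3.1 kcal/mol. Free energy is the figure I reach for when planning, and the step stands at a barrier of 27.9 kcal/mol in free energy (harmonic, 1 atm) above the reactant at its lowest located minimum at ωB97M-V/def2-TZVP//B3LYP-D3(BJ)/def2-SVP in the gas phase. Going from electronic energy to free energy (harmonic, 1 atm) at B3LYP-D3(BJ)/def2-SVP in the gas phase moves the barrier, counted from the reactant at its lowest located minimum, by 0.6 kcal/mol, which counts as about the same.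

The treatment of low modes after Grimme gives each vibration an entropy between that of a harmonic oscillator and that of a free rotor, closer to the rotor the softer the vibration, and it leaves zero-point energy and enthalpy harmonic. That treatment puts the step at a barrier of 27.6 kcal/mol in free energy (low modes after Grimme, 1 atm) above the reactant at its lowest located minimum at ωB97M-V/def2-TZVP//B3LYP-D3(BJ)/def2-SVP in the gas phase. Going from electronic energy to free energy (low modes after Grimme, 1 atm) at B3LYP-D3(BJ)/def2-SVP in the gas phase moves the barrier, counted from the reactant at its lowest located minimum, by 0.9 kcal/mol, which counts as about the same. Then comes the standard state, with a barrier of 27.9 kcal/mol in free energy (harmonic, 1 M) above the reactant at its lowest located minimum at ωB97M-V/def2-TZVP//B3LYP-D3(BJ)/def2-SVP in the gas phase on the harmonic side and a barrier of 27.6 kcal/mol in free energy (low modes after Grimme, 1 M) above the reactant at its lowest located minimum at ωB97M-V/def2-TZVP//B3LYP-D3(BJ)/def2-SVP in the gas phase on the Grimme side.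

All of these counts start at the same place, the lowest minimum of the reactant. The path itself runs from a minimum at its reactant end, and that minimum is a starting point of its own. Counted from there, the saddle point stands at a barrier of 23.8 kcal/mol in electronic energy above the minimum at the reactant end of the path at ωB97M-V/def2-TZVP//B3LYP-D3(BJ)/def2-SVP in the gas phase. Before I quote a barrier for this step, I note which of those two minima it starts from.

Where does the step lead? The step has a reaction energy of 0.8 kcal/mol in electronic energy between the minima at the two ends of the path at B3LYP-D3(BJ)/def2-SVP in the gas phase. The path ends with a reaction energy of 0.6 kcal/mol in electronic energy between the minima at the two ends of the path at ωB97M-V/def2-TZVP//B3LYP-D3(BJ)/def2-SVP in the gas phase.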